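Let us begin with what the forecaster could see: the drawn structures, the bonds that change, the level, the medium and the question. It could see no number of the calculation. We put the reaction on the board: `c1(ccc(-n2c3nc(Cl)nc([NH:2][CH:7]C)c3nc2)cc1)C(N)=O.C(=O)([CH:3]=[CH2:6])OC>>c12ncn(c2nc(Cl)nc1[NH:2][C@H:7]([CH2:6][CH:3]C(=O)OC)C)-c1ccc(C(=O)N)cc1`. The drawing shows an attack of a carbon radical on an alkene bearing an acceptor group. We read the drawing slowly. C7 is drawn as the radical centre, and it carries a methyl group and N2. N2 is bonded to a fused ring system that bears a chlorine atom, and the aryl group on that ring system carries an amide group. C6 is the methylene end of the methyl acrylate, and C3 is the carbon bonded to the ester group. In the product, C7-C6 is the new bond and C3 is drawn as the radical centre.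

The forecaster reasoned that the nitrogen lone pair would feed into the singly occupied orbital. It expected this to make the radical nucleophilic and a good match for the low-lying acceptor orbital of the acrylate. The forecaster thought that the electron-poor ring would pull that lone pair away, and that this should raise the barrier modestly. The forecaster argued that trading a pi bond for a stronger sigma bond should make the step clearly exothermic. The transition state should therefore be early, with a long forming bond. The forecaster also reasoned that the two partners would bind to each other in the gas phase. Part of that binding should be lost at the saddle point, and this loss should add to the intrinsic barrier.

Now we turn to the numbers. Barriers start from the complex of both partners, as gas-phase electronic energy. A neural network potential named OrbMol v2 yielded energies and structures.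

We look at the forming bond. The optimised transition state has a C7-C6 separation of 2.24 Å at the saddle point. The forecast of 2.29 Å for C7-C6 turned out 0.05 Å too long. Next comes C7-C6 at 1.55 Å at the path's end.

C6-C3 is drawn double among the reactants and single in the product, so it turns into a single bond. The computation returns a C6-C3 length of 1.32 Å at the reactant end, C6-C3 at 1.36 Å at the saddle point and C6-C3 at 1.48 Å at the path's end. The neighbouring bond on the radical side is C7-N2, drawn single on both sides. Here we have C7-N2 measuring 1.38 Å in the path's first minimum, C7-N2 at 1.38 Å at the saddle and C7-N2 at 1.46 Å at the product end.

Two energies remain on our board. The step comes out with a reaction energy of -17.4 kcal/mol from start to end of the path. The climb comes out as a barrier of 7.4 kcal/mol. The blind forecast of 9.0 kcal/mol for the barrier came out 1.6 kcal/mol too high. The barrier starts from one arrangement and conformer of the partners, and a lower one may exist. The potential aims to copy ωB97M-V/def2-TZVPD.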